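`[CH2:4]=[N+:2]=[N-:8].CC(C)N(C)[C:5]#[N:7]>>CC(C)N(C)[C:5]1=[N:7][N:8]=[N:2][CH2:4]1`

`[CH2:4]=[N+:2]=[N-:8].CCN(C)[C:5]#[N:7]>>CCN(C)[C:5]1=[N:7][N:8]=[N:2][CH2:4]1`

As drawn, from left to right, either reaction is a 1,3-dipolar cycloaddition of a diazo compound to a cyano group.

What stays the same in the isopropyl member and the ethyl member is the diazo partner, diazomethane, and the cyano group of the other partner. In diazomethane the methylene carbon C4 is bonded to N2, which carries the formal positive charge, and N2 is bonded to the terminal N8, which carries the formal negative charge. In the cyano group C5 is triple-bonded to N7, and C5 is attached to an unlabelled amine nitrogen that also bears a methyl group. In both reactions two bonds form, C4-C5 and N8-N7. As drawn, no bond breaks: C4-N2 drops to a single bond, and C5-N7, a triple bond in the reactant, is a double bond in the product. The one group that differs is the remaining substituent on the amine nitrogen: isopropyl in the isopropyl member, ethyl in the ethyl member. That group stands on the amine nitrogen, next to C5, an atom that gains a bond. Each product is an uncharged five-membered ring of C4, C5, N7, N8 and N2, with C4 as its methylene carbon and the substituted amine nitrogen attached at C5.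

The barriers are told in electronic energy, in the gas phase; for either member a barrier is the height above the separated molecules; the energies at both levels rest on the geometries optimised at B3LYP-D3(BJ)/def2-SVP; a gap is called only where it is larger than 1.0 kcal/mol.

At M06-2X/def2-TZVP, the isopropyl member has a barrier of 24.0 kcal/mol and the ethyl member one of 22.7 kcal/mol; between the two lies a gap of 1.3 kcal/mol, the ethyl member being the lower.

At ωB97M-V/def2-TZVP the barrier is 22.1 kcal/mol for the isopropyl member and 21.1 kcal/mol for the ethyl member, a gap of 1.0 kcal/mol: too close to call.

The isopropyl member's barrier moves by -1.9 kcal/mol from M06-2X/def2-TZVP to ωB97M-V/def2-TZVP, the ethyl member's by -1.6 kcal/mol: the gap (the ethyl member's barrier less the isopropyl member's) goes from -1.3 kcal/mol to -1.0 kcal/mol and so moves by 0.3 kcal/mol.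

Taking the counted pairs of the class together, 47 pairs of 39 reactions, a barrier's move has a median size of 1.3 kcal/mol, a gap's move one of 0.4 kcal/mol, and eight of ten gaps move by no more than 1.2 kcal/mol; counted over the 37 pairs whose gap is called at M06-2X/def2-TZVP: the same order at ωB97M-V/def2-TZVP in 35, the other order in none, too close to call in 2; this pair is among those counted.

If a further pair of this class is in question, the gap at ωB97M-V/def2-TZVP is estimated as the gap at M06-2X/def2-TZVP, plus or minus 1.2 kcal/mol in eight cases of ten; against a gap's 0.4 kcal/mol, a barrier's own median move is 1.3 kcal/mol: twice as much or more; none of these numbers says how accurate either level is.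

This pair's own move of the gap, 0.3 kcal/mol, lies within the 1.2 kcal/mol of eight in ten; the ethyl member has the lower barrier at M06-2X/def2-TZVP; at ωB97M-V/def2-TZVP the two are too close to call.

How often such an estimate holds was counted on some computed cases of the class; for further cases it may hold less often.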